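`C[C:5]#[N+:2][CH2-:8].C/[CH:4]=[CH:9]/C1OCCO1`

C5 in `C[C:5]#[N+:2][CH2-:8]` carries a methyl group and is joined by a triple bond to N2, the atom with the formal positive charge. N2 also holds C8, a methylene end with the formal negative charge. In `C/[CH:4]=[CH:9]/C1OCCO1` a double bond links C4, which carries a methyl group, to C9, which carries a ring with two oxygen atoms. The reaction as drawn is `C[C:5]#[N+:2][CH2-:8].C/[CH:4]=[CH:9]/C1OCCO1>>C[C:5]1=[N:2][CH2:8][C@H:9](C2OCCO2)[C@H:4]1C`. The step drawn here, read from left to right, is a 1,3-dipolar cycloaddition of a nitrile ylide to an alkene. Two bonds form, C5-C4 and C8-C9, and C4-C9 drops to a single bond. The drawn product `C[C:5]1=[N:2][CH2:8][C@H:9](C2OCCO2)[C@H:4]1C` holds a five-membered ring with one nitrogen atom. In that product the methyl groups stand on C5 and C4, which are neighbours, and the ring with two oxygen atoms stands on C9, between C4 and the methylene carbon C8. C5 and N2 are joined there by a double bond, and C4 and C9 are drawn as stereocentres.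

The path can now be followed from the reactant end through the atoms C5, C4, C8 and C9. The setting, unless another is named: electronic energy, B3LYP-D3(BJ)/def2-SVP, the gas phase, with a barrier measured from the complex of the two partners. The bond orders are of Wiberg's kind, in the IAO basis and the charges are IAO charges. Where on the path does the transition state lie? The transition state comes at 38% of the stretch of the path in which the bonds change. The atoms to look at there are the two pairs that carry the new bonds, C5 with C4 and C8 with C9. At 38% of the stretch of the path in which the bonds change, the electronic energy at B3LYP-D3(BJ)/def2-SVP in the gas phase is 9.1 kcal/mol above the complex of the two partners, with C5-C4 at 2.41 Å (bond order 0.24), C8-C9 at 2.53 Å (0.21). How high is the climb to this saddle point? The calculation finds a barrier that comes to 9.1 kcal/mol above the complex of the two partners, in electronic energy at B3LYP-D3(BJ)/def2-SVP in the gas phase. Beside it stands a barrier that comes to 11.0 kcal/mol above the complex of the two partners, in electronic energy at ωB97M-V/def2-TZVP//B3LYP-D3(BJ)/def2-SVP in the gas phase. How far have the two forming bonds come at the transition state? Early or late is judged here by the bond orders: on average the two forming bonds have come 23% of their way at the transition state (early under 40%, late over 60%), which makes it early; the place on the way, in per cent of the stretch, is a second measure. Which of C5-C4 and C8-C9 has come further there? At the transition state, C5-C4 and C8-C9 are about equally far along. And over the path as a whole, do the two bonds change together or one after the other? Along the path C5-C4 and C8-C9 change together. C5-C4 is half changed at 57% of the stretch of the path in which the bonds change, and C8-C9 is half changed at 57% of that stretch. The path has a single stage.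

The atoms C5, C4, C8 and C9 stay the ones to look at on the way to the next point. At 100% of the stretch of the path in which the bonds change, the electronic energy at B3LYP-D3(BJ)/def2-SVP in the gas phase is 47.8 kcal/mol below the complex of the two partners, with C5-C4 at 1.70 Å (bond order 0.92), C8-C9 at 1.67 Å (0.93). The point at 100% of that stretch is not the path's end: its energy stands 18.5 kcal/mol above the minimum at the product end of the path. The calculation gives a reaction energy of -66.3 kcal/mol between the minima at the two ends of the path, in electronic energy at B3LYP-D3(BJ)/def2-SVP in the gas phase. This step's reaction energy is better taken from ωB97M-V/def2-TZVP, which on the same geometries gives -74.3 kcal/mol.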